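Notes to self on the methyl shift in `C[C:5](=[N+:1]=[CH2:8])[N:9]([CH2-:2])[CH3:3]`, giving `C/[C:5](=[N:1]/[CH2:8][CH3:3])[N:9]=[CH2:2]`.

The forecaster thought at once of a methyl group handed over inside one molecule, from nitrogen to the terminal carbon of the cationic unit. It reasoned that the reactant carries both a positive and a negative formal charge and should therefore be an unstable species. The forecaster argued that the product, with the charges cancelled and two neutral imine units in place, would lie much below the reactant. The forecaster pictured the methyl carbon bridging its two partners in a small ring, and it reasoned that the linear arrangement such a transfer would like could not be reached there. The barrier was therefore expected to stay considerable despite the driving force. The forecaster inferred that the release of energy would pull the transition state toward the reactant side, so it expected an early one. The breaking bond should then be stretched but not long, and the forming bond was expected to be a little longer than the breaking one.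

What the drawn structures say on their own: C8-C3 forms and C3-N9 breaks. The reacting atoms C3, N9, C5, N1 and C8 make a ring of five atoms at the transition state. In the reactant N1 bears the positive formal charge and C2 the negative one; the product is drawn without formal charges and is one molecule.

Bond orders (Wiberg, IAO basis) and IAO charges are ours, at B3LYP-D3(BJ)/def2-SVP on the geometries of the RGD1 data set. The saddle point and the energies are that set's own: electronic energies at B3LYP-D3/TZVP in the gas phase, each side as the set optimised it. The set assigned the saddle point to this reaction with a trained classifier, and it reports no path followed from it at a DFT level.

Geometry of the methyl carbon between its two partners: the calculation gives 2.51 Å for C8-C3 and 2.15 Å for C3-N9 at the transition state. In bond orders it gives C8-C3 with a bond order of 0.30 and C3-N9 with a bond order of 0.40. On how far each has come: C8-C3 has made 30% of its change in bond order, and C3-N9 has made 59% of its change in bond order. Comparing the two shares: at the transition state, C3-N9 is further along than C8-C3. Averaged, on average the two forming and breaking bonds stand at 45% of their change in bond order at the transition state, and the calculation gives a synchronicity of 0.67 at the transition state.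

The bonds around them, for my own bookkeeping: the calculation finds C2-N9 with a bond order of 1.68 at the transition state, C8-N1 with a bond order of 1.56 and C5-N1 with a bond order of 1.36. For the charges it gives C3 with a charge of -0.43 e, beside N9 with a charge of -0.09 e and C8 with a charge of -0.15 e.

Now the energies. The calculation gives a barrier of 45.8 kcal/mol above the reactant. For the step as a whole it gives a reaction energy that comes to -28.9 kcal/mol. For the way back it gives a reverse barrier of 74.7 kcal/mol above the product.

Item by item, then. On the barrier: the blind forecast of 32.0 kcal/mol for the barrier came out 13.8 kcal/mol too low. On the place of the saddle point: the blind forecast that the transition state would be early does not hold: the saddle point is central. On the forming bond: the blind forecast of 2.20 Å for C8-C3 at the transition state came out 0.31 Å too short. On the breaking bond: the forecast of 2.05 Å for C3-N9 came out 0.10 Å too short, which counts as a hit.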